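Notes on one tetrazole. What the forecaster could see: the structures, the bonds that change, the level, the medium and what was asked. What it could not see: any number of the calculation. The step as drawn is `COC[n:5]1[n:2][n:3][c:9](C(F)(F)F)[n:4]1>>COC[N-:5][N+:4]#[C:9]C(F)(F)F.[N:2]#[N:3]`. As drawn, from left to right, this step is a loss of dinitrogen from a 2,5-disubstituted tetrazole to a nitrile imine.

Reading the drawing: the ring has five atoms, N5, N2, N3, C9 and N4, joined in that order, with N4 bonded back to N5. The methoxymethyl group stands on N5 and the trifluoromethyl group on C9. C9-N3 and N5-N2 break, so N2 and N3 leave as dinitrogen. The remaining chain runs N5, N4, C9, with a substituent on each end, and is drawn with a triple bond from N4 to C9, a positive charge on N4 and a negative charge on N5.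

From these structures the forecaster reasoned that the ring opens in an uphill step to a charge-separated dipole. It reasoned that the transition state should therefore look like the products, with both breaking bonds stretched and the ring largely open, so the forecaster expected a late saddle point. The forecaster expected the trifluoromethyl group to pull density out of C9 and to weaken its attachment to N3. The forecaster thought that C9 would take up the positive character developing at the nitrile end. That should make C9-N3 the more advanced of the two breaking bonds, and N5-N2 should lag slightly. For the height of the barrier the forecaster reasoned that thermal fragmentation of such tetrazoles should be demanding. It thought that the methoxymethyl group on N5 would change the barrier only slightly, and that the carbon substituent should trim it a little from the unsubstituted case.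

Now the calculation, energies first. Barriers are counted from the minimum at the reactant end of the path; unless something else is named they are given in free energy (low modes after Grimme, 1 atm), in the gas phase, at ωB97M-V/def2-TZVP//B3LYP-D3(BJ)/def2-SVP. The step as a whole comes with a 16.0 kcal/mol reaction energy in free energy (low modes after Grimme, 1 atm) between the minima at the two ends of the path at ωB97M-V/def2-TZVP//B3LYP-D3(BJ)/def2-SVP in the gas phase. For the saddle point itself, on the geometries optimised at B3LYP-D3(BJ)/def2-SVP, the saddle point's and those of the minima on both sides, the barrier in free energy (low modes after Grimme, 1 atm) above the minimum at the reactant end of the path in the gas phase comes to 39.1 kcal/mol at B3LYP-D3(BJ)/def2-SVP, 38.1 kcal/mol at B3LYP-D3(BJ)/6-31G(d), 48.2 kcal/mol at M06-2X/6-31G(d), 50.1 kcal/mol at ωB97X-D/def2-SVP and 46.6 kcal/mol at ωB97M-V/def2-TZVP. The blind forecast of 42.0 kcal/mol for the barrier in free energy (low modes after Grimme, 1 atm) above the minimum at the reactant end of the path at ωB97M-V/def2-TZVP//B3LYP-D3(BJ)/def2-SVP in the gas phase was 4.6 kcal/mol too low.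

Going from the gas phase to the SMD (solvation model based on density) continuum model of toluene at B3LYP-D3(BJ)/def2-SVP, in electronic energy, raises the barrier, counted from the minimum at the reactant end of the path, by 2.7 kcal/mol. Going from the gas phase to the SMD (solvation model based on density) continuum model of acetonitrile at B3LYP-D3(BJ)/def2-SVP, in electronic energy, raises the barrier, counted from the minimum at the reactant end of the path, by 4.8 kcal/mol.

Back to the geometry of the ring, one breaking bond at a time. For C9-N3 the optimised structures have a C9-N3 distance of 1.35 Å at the reactant end of the path and a C9-N3 distance of 1.80 Å at the transition state. The forecast of 2.10 Å for C9-N3 was 0.30 Å too long. The other ring bond, N5-N2, comes out with an N5-N2 distance of 1.33 Å at the reactant end of the path and an N5-N2 distance of 2.23 Å at the transition state. The forecast of 1.92 Å for N5-N2 was 0.31 Å too short.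

Then the question of how far each bond has travelled. The bond orders are of Wiberg's kind, in the IAO basis and the charges are IAO charges, at B3LYP-D3(BJ)/def2-SVP. The path has a single stage, and along the path N5-N2 changes before C9-N3. The bond order of N5-N2 at the transition state, 0.29, is smaller than that of C9-N3, 0.51. Around those two, the chain and the departing nitrogen pair carry a C9-N4 bond order of 1.86 at the transition state, an N2-N3 bond order of 2.56 and an N4-N5 bond order of 1.50. Put as shares of the whole change, C9-N3 has made 63% of its change in bond order, and N5-N2 has made 78% of its change in bond order. The blind forecast that C9-N3 would be the more advanced bond does not hold: N5-N2 leads. On average the two breaking bonds stand at 70% of their change in bond order. The blind forecast that the transition state would be late holds: the saddle point is late.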